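What becomes of these two molecules in this step, and how do its two sides compare?

Let us take it slowly and begin by reading the groups at the reacting atoms off the drawing: `C[C:9](C)=[C:2]=O.CC(=O)[C:7]#[CH:1]>>CC(=O)[C:7]1=[CH:1][C:9](C)(C)[C:2]1=O`. As drawn, from left to right, this step is a [2+2] cycloaddition of a ketene with an alkyne to a cyclobutenone.

On the left stands the ketene `C[C:9](C)=[C:2]=O`. Its C9 carries two methyl groups and is doubly bonded to C2, and C2 is doubly bonded to the oxygen. On the right stands the alkyne `[CH:1]#[C:7]C(C)=O`: C7 carries an acetyl group, and C1, at the other end of the triple bond, carries a hydrogen.

The product `CC(=O)[C:7]1=[CH:1][C:9](C)(C)[C:2]1=O` is a single molecule with a four-membered ring made of C1, C7, C2 and C9. Two bonds are new on the product side. C9-C1 forms between the carbon with the two methyl groups and the alkyne carbon with the hydrogen. C2-C7 forms between the ketene carbon that holds the oxygen and the alkyne carbon with the acetyl group. No bond is gone outright: each molecule gives up one bond of a multiple bond. C9-C2 drops to a single bond, and C7-C1, triple on the left, is a double bond in the ring. C2 is the ketone carbon of the ring, and it stands beside the acetyl-bearing C7.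

A reaction energy here is the product side's energy less the reactant side's, taken between the separate, relaxed molecules of the two sides; throughout this class two molecules become one; the level is B3LYP-D3(BJ)/def2-SVP in the gas phase, for geometries and harmonic frequencies too; 298.15 K, every species an ideal gas at 1 atm. The electronic reaction energy of this step, -48.5 kcal/mol, becomes -32.2 kcal/mol in free energy: the correction amounts to +16.3 kcal/mol. By itself the entropy term is +13.4 kcal/mol: of two molecules' translation and rotation only one molecule's is left in the product; the remaining +2.9 kcal/mol of the correction comes from zero-point energy and thermal enthalpy. Over all 22,021 computed steps in which two molecules become one, whatever their class, none larger than 28 non-hydrogen atoms, the corrections have their median at +18.1 kcal/mol; +16.1 kcal/mol to +19.7 kcal/mol holds four in five; a step of an unknown class can go by this: add 18.1 kcal/mol to its electronic reaction energy, give or take 2.0 kcal/mol. That margin comes from the classes counted, most of them cycloadditions, and does not hold for every class: many steps that join two molecules add only about 15 kcal/mol. The 76 steps counted for this class have their median correction at +15.9 kcal/mol, and four in five of the corrections lie between +15.0 kcal/mol and +17.3 kcal/mol; this step lies inside that range. To estimate the reaction energy in free energy of a further step of this class, add 15.9 kcal/mol to its electronic reaction energy and allow 1.4 kcal/mol (how far that range reaches from its median); the two margins come from how far the corrections scatter; the error of the level itself is in neither. Worked on this step, the rule by the count of molecules gives -30.4 kcal/mol; computed: -32.2 kcal/mol; 1.8 kcal/mol apart, inside the count's margin of 2.0 kcal/mol. By the class's median, -48.5 kcal/mol plus 15.9 kcal/mol, the estimate for this step is -32.6 kcal/mol: a gap of 0.4 kcal/mol to the computed -32.2 kcal/mol, inside the class's margin of 1.4 kcal/mol; of the two the class's rule lands nearer.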